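What do the reacting atoms carry in this step, and what happens to their bonds?

In the drawing, `C=C/C=C/[c:7]1o[cH:4][cH:8][cH:1]1.C=C[CH:3]=[O:5]>>C=C/C=C/[C@:7]12O[C@H:4]([CH:8]=[CH:1]1)[O:5][C@@H:3]2C=C`, a butadienyl chain sits on C7, a vinyl group sits on C3, and C4 carries a hydrogen next to the ring oxygen.

As drawn, from left to right, this step is a hetero-Diels-Alder reaction of a diene with a heterodienophile.

The left side holds two molecules. One, `C=C/C=C/c1ccco1`, is a furan, a five-membered ring of four carbons and one oxygen with two carbon-carbon double bonds, and the butadienyl chain is its substituent. The other, `C=C[CH:3]=[O:5]`, is acrolein, an aldehyde in which C3 is the carbonyl carbon and O5 the carbonyl oxygen. The right side holds a single molecule, `C=C/C=C/[C@]12C=C[C@H](O[C@@H]1C=C)O2`, a bicyclic compound.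

The diene's four carbons, in order along the furan ring, are C7, C1, C8 and C4. Two bonds form: C7-C3 joins the two carbons that carry the chain and the vinyl group, and C4-O5 joins the other end of the diene to the carbonyl oxygen. C7-C1 drops to a single bond, and so does C8-C4. C1-C8 rises to a double bond. C3-O5 drops to a single bond, and the aldehyde group is gone. C4 now carries two oxygens, which makes it an acetal carbon. C7, C4 and C3 are drawn as stereocentres in the product.

The geometries, the harmonic frequencies and the energies all come from one level, B3LYP-D3(BJ)/def2-SVP in the gas phase; both reaction energies are taken between the separate, relaxed molecules of the two sides, the reactant side's energy being taken off the product side's; throughout this class two molecules become one; free energies are for ideal gases at 298.15 K, each species at 1 atm.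

This step's reaction energy is 15.4 kcal/mol in electronic energy and 31.9 kcal/mol in free energy: a correction of +16.5 kcal/mol.

Two molecules end as one, so free motion has turned into vibration: the entropy term alone comes to +14.4 kcal/mol; the rest of the correction, +2.1 kcal/mol, is zero-point energy and thermal enthalpy.

Whatever the class, over 22,021 computed steps in which two molecules become one, the largest with 28 non-hydrogen atoms, the median of the corrections is +18.1 kcal/mol and four in five fall between +16.1 kcal/mol and +19.7 kcal/mol; without a class to go by, the estimate is the electronic reaction energy plus 18.1 kcal/mol, give or take 2.0 kcal/mol. The margin is too narrow for some kinds of joining, though, whose correction is only about 15 kcal/mol.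

Among 648 counted steps of this class the median correction is +18.7 kcal/mol; +17.1 kcal/mol to +19.4 kcal/mol holds four in five; this step's own correction lies under that range.

With the class known, add 18.7 kcal/mol to a further step's electronic reaction energy to get the one in free energy, with a margin of 1.6 kcal/mol, that range's farthest reach from its median; what the margin covers is the correction's spread, not the error of a reaction energy.

Here the rule by the count of molecules yields 33.5 kcal/mol and the calculation 31.9 kcal/mol: a gap of 1.6 kcal/mol, inside that rule's margin of 2.0 kcal/mol.

By the class's rule the estimate is 15.4 kcal/mol plus 18.7 kcal/mol, or 34.1 kcal/mol: a gap of 2.2 kcal/mol to the computed 31.9 kcal/mol, outside that rule's margin of 1.6 kcal/mol; the nearer estimate is the coarser one. On the same geometries the more reliable ωB97M-V/def2-TZVP gives this step an electronic reaction energy of +7.9 kcal/mol.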